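`C[C@H:8]1[CH:5]=[CH:1][CH2:2][N:7]=[N:4]1>>C/[CH:8]=[CH:5]\[CH:1]=[CH2:2].[N:7]#[N:4]`

`c1cc([C@@H:8]2[CH:5]=[CH:1][CH2:2][N:7]=[N:4]2)co1>>c1cc(/[CH:8]=[CH:5]\[CH:1]=[CH2:2])co1.[N:4]#[N:7]`

As drawn, from left to right, either reaction is a retro-Diels-Alder loss of dinitrogen from a 3,6-dihydropyridazine to a diene.

Same core in both: a six-membered ring running C8, C5, C1, C2, N7, N4 and back to C8, with double bonds at C5-C1 and N7-N4. C2 is a ring methylene; C8 is a stereocentre carrying one hydrogen and the substituent. Each of these two carbons is bonded to a ring nitrogen, C8 to N4 and C2 to N7. Those two carbon-nitrogen bonds, C8-N4 and C2-N7, are the ones that break, and no bond forms between atoms that start out unbonded. The remaining changes are within the drawn ring bonds: C8-C5 rises to a double bond, C1-C2 rises to a double bond, C5-C1 drops to a single bond, and N7-N4 rises to a triple bond. The one thing changed is the group on C8: a methyl group in the methyl member, a furan ring, the 3-furyl group, in the 3-furyl member. That group sits directly on C8, an atom of the breaking C8-N4 bond. C2, at the other breaking bond, carries hydrogens alone. Products: dinitrogen from N7 and N4, and a four-carbon diene C8, C5, C1, C2, drawn with a cis C8-C5 double bond, the group on its C8 end and a terminal methylene at C2.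

The zero of both barriers is the reactant at its lowest located minimum; which barrier is the lower is said only for gaps over 1.0 kcal/mol; all barriers here are electronic energies in the gas phase; both levels use one set of geometries, optimised at B3LYP-D3(BJ)/def2-SVP.

The barriers at B3LYP/def2-SVP are 12.0 kcal/mol for the methyl member and 8.9 kcal/mol for the 3-furyl member: the two lie 3.1 kcal/mol apart, and the 3-furyl member has the lower barrier.

At B3LYP-D3(BJ)/def2-SVP one finds a barrier of 11.9 kcal/mol for the methyl member and of 8.5 kcal/mol for the 3-furyl member; the 3-furyl member's is the lower by 3.4 kcal/mol.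

The change from B3LYP/def2-SVP to B3LYP-D3(BJ)/def2-SVP moves the methyl member's barrier by -0.1 kcal/mol and the 3-furyl member's by -0.4 kcal/mol; with its sign, as the 3-furyl member's barrier less the methyl member's, the gap reads -3.1 kcal/mol and then -3.4 kcal/mol: a move of 0.3 kcal/mol.

Among 315 counted pairs that 253 reactions of the class form, the median size of a barrier's move is 0.4 kcal/mol, that of a gap's move 0.3 kcal/mol; 0.8 kcal/mol or less is the move of eight gaps in ten; 159 of the pairs have a gap that is called at B3LYP/def2-SVP: at B3LYP-D3(BJ)/def2-SVP the order is kept in 128 of these, turned round in 1 and too close to call in 30; the count takes in this pair too.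

For a further pair of this class, the gap at B3LYP/def2-SVP stands for the gap at B3LYP-D3(BJ)/def2-SVP, give or take 0.8 kcal/mol in eight cases of ten; the barriers themselves move somewhat further: 0.4 kcal/mol in the median against 0.3 kcal/mol, less than twice as far; these numbers leave aside how near either level comes to the truth.

Here the gap moves by 0.3 kcal/mol, which is within the allowance of 0.8 kcal/mol; the pair's order holds: the 3-furyl member has the lower barrier at B3LYP/def2-SVP and at B3LYP-D3(BJ)/def2-SVP.

How often such an estimate holds was counted on some computed cases of the class; for further cases it may hold less often.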